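Two bonds have to form in `CNC(=O)/[C:2](=[CH:7]\COC[CH:8]=[CH2:4])[CH:9]=[CH2:6]>>CNC(=O)[C:2]1=[CH:9][CH2:6][CH2:4][C@H:8]2COC[C@H:7]21`: C7-C8 and C6-C4. Reading the drawing, C7-C2 drops to a single bond, C9-C6 drops to a single bond, C8-C4 drops to a single bond, and C2-C9 rises to a double bond. In the product, C7 and C8 belong to a five-membered ring with the ring oxygen and two methylene carbons, and to a six-membered ring with C2, C9, C6 and C4. The amide group stays on C2.

The step drawn here, read from left to right, is an intramolecular Diels-Alder reaction.

The saddle point and the minima on both sides were optimised at B3LYP-D3(BJ)/def2-SVP, and every other level in these notes is a single point on those geometries. At the saddle point, two rings meet at a reacting carbon-carbon bond, and the ring fusion is cis. Open questions for later me: how high is the barrier at the geometry's own level, what do the other levels make of it, and what does each give for the reaction energy?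

Ground rule for these notes: unless something else is named, barriers are counted from the reactant at its lowest located minimum and given in electronic energy, in the gas phase, at B3LYP-D3(BJ)/def2-SVP. The step has a barrier of 18.0 kcal/mol in electronic energy above the reactant at its lowest located minimum at B3LYP-D3(BJ)/def2-SVP in the gas phase. From reactant to product, it comes with a -40.2 kcal/mol reaction energy in electronic energy between the reactant and the product, each at its lowest located minimum at B3LYP-D3(BJ)/def2-SVP in the gas phase.

Next the other basis set, with the functional kept. On those structures the saddle point comes out with a barrier of 17.4 kcal/mol in electronic energy above the reactant at its lowest located minimum at B3LYP-D3(BJ)/6-31G(d)//B3LYP-D3(BJ)/def2-SVP in the gas phase. The step carries a -40.4 kcal/mol reaction energy in electronic energy between the reactant and the product, each at its lowest located minimum at B3LYP-D3(BJ)/6-31G(d)//B3LYP-D3(BJ)/def2-SVP in the gas phase. From B3LYP-D3(BJ)/def2-SVP to B3LYP-D3(BJ)/6-31G(d)//B3LYP-D3(BJ)/def2-SVP the barrier, counted from the reactant at its lowest located minimum, moves by 0.6 kcal/mol: the two values count as about the same; both barriers are in electronic energy in the gas phase.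

Now the other functional, with the basis set kept. Here the saddle point comes out with a barrier of 21.5 kcal/mol in electronic energy above the reactant at its lowest located minimum at ωB97X-D/def2-SVP//B3LYP-D3(BJ)/def2-SVP in the gas phase. The step carries a -49.0 kcal/mol reaction energy in electronic energy between the reactant and the product, each at its lowest located minimum at ωB97X-D/def2-SVP//B3LYP-D3(BJ)/def2-SVP in the gas phase. From B3LYP-D3(BJ)/def2-SVP to ωB97X-D/def2-SVP//B3LYP-D3(BJ)/def2-SVP the barrier, counted from the reactant at its lowest located minimum, rises by 3.5 kcal/mol; both barriers are in electronic energy in the gas phase.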